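`CC[O:1][C@@:7]1(CCOC)[N:3]=[N:8]1>>CC[O:1][C:7]CCOC.[N:3]#[N:8]`

`CC[O:1][C@:7]1(COC(C)=O)[N:3]=[N:8]1>>CC[O:1][C:7]COC(C)=O.[N:3]#[N:8]`

The two reactions drawn here belong to one class: read from left to right, each is a loss of dinitrogen from a diazirine to a carbene.

The methoxymethyl member and the acetoxy member share the same core. Each starting molecule holds a three-membered ring of one carbon and two nitrogen atoms, with a double bond between the two nitrogens. The ring carbon is C7 and the nitrogens are N3 and N8. C7 has two substituents outside the ring. One is an ethoxy group, bonded through its oxygen, O1. The other is a methylene carbon, and this carbon carries the one group that is changed: a methoxymethyl group in the methoxymethyl member, an acetoxy group in the acetoxy member. The changed group stands on neither C7 nor a ring nitrogen; it sits on the atom next to C7, one carbon away from the ring. In both reactions C7-N3 and C7-N8 break, and the drawing shows no new bond between separate atoms. N3 and N8 leave as a molecule of dinitrogen, drawn with a triple bond between them. What stays behind is the carbene centred on C7, with O1 and the methylene carbon as its two neighbours. The changed group comes through untouched in each product.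

Gaps of 1.0 kcal/mol or less are left uncalled; the numbers compared are barriers at B3LYP-D3(BJ)/def2-SVP in the gas phase; each structure is optimised at B3LYP-D3(BJ)/def2-SVP, and the harmonic frequencies are computed on it at the same level; both members' barriers are counted from the reactant at its lowest located minimum; zero-point-corrected means that the zero-point energy of the harmonic vibrations is added to the electronic energy.

The methoxymethyl member's barrier stands at 28.7 kcal/mol and the acetoxy member's at 25.9 kcal/mol in electronic energy; the gap is 2.8 kcal/mol, and the lower barrier is the acetoxy member's.

For the methoxymethyl member the barrier in the zero-point-corrected energy is 26.7 kcal/mol, for the acetoxy member it is 24.1 kcal/mol; the acetoxy member's is the lower by 2.6 kcal/mol.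

Going from electronic energy to the zero-point-corrected energy, the barrier of the methoxymethyl member moves by -2.0 kcal/mol, that of the acetoxy member by -1.8 kcal/mol; taken as the acetoxy member's barrier less the methoxymethyl member's, the gap is -2.8 kcal/mol in electronic energy and -2.6 kcal/mol in the zero-point-corrected energy, a move of 0.2 kcal/mol.

Across 102 counted pairs of 78 reactions in this class, a barrier's move has a median size of 2.3 kcal/mol, a gap's move one of 0.1 kcal/mol, and eight of ten gaps move by no more than 0.2 kcal/mol; the order that is called in electronic energy, in 60 pairs, stands in the zero-point-corrected energy in 58, is turned round in none and is too close to call in 2; this pair is one of those counted.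

For a further pair of this class, the estimate of the gap in the zero-point-corrected energy is the gap in electronic energy, to within 0.2 kcal/mol in eight cases of ten; a barrier by itself moves by 2.3 kcal/mol in the median, at least twice as far as a gap (0.1 kcal/mol); these numbers are on the change of the kind of energy alone, not on how true the harmonic treatment is.

The gap of this pair moves by 0.2 kcal/mol, which lies within the 0.2 kcal/mol that covers eight cases of ten; the pair's order holds: the acetoxy member has the lower barrier in electronic energy and in the zero-point-corrected energy.

How often such an estimate holds was counted on some computed cases of the class; for further cases it may hold less often.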